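`CO[C:2](=[CH2:6])[O:7][CH2:4]/[CH:5]=[CH:9]/C#N>>CO[C:2]([CH2:6][C@H:9](C#N)[CH:5]=[CH2:4])=[O:7]`

`CO[C:2](=[CH2:6])[O:7][CH2:4]/[CH:5]=[CH:9]/Cl>>CO[C:2]([CH2:6][C@H:9](Cl)[CH:5]=[CH2:4])=[O:7]`

The two reactions drawn here belong to one class: read from left to right, each is a Claisen-type [3,3]-sigmatropic rearrangement of an allyl vinyl or allyl aryl ether, sulfide or amine.

One group is swapped between the two structures: the cyano member carries a cyano group on C9, and the chloro member carries a chlorine atom at that same spot. Everything else is shared. Each starting molecule is an allyl vinyl ether with an extra methoxy group on the vinyl part. C2 holds that methoxy group, the ether oxygen O7 and a double bond to the methylene end C6. O7 leads through the methylene C4 to C5, which is double-bonded to C9. The reacting atoms run as a chain, C6, C2, O7, C4, C5, C9, and the two ends of that chain meet. In both reactions C6-C9 forms and O7-C4 breaks. In the same step C2-O7 rises to a double bond, C4-C5 rises to a double bond, C6-C2 drops to a single bond and C5-C9 drops to a single bond. The changed group sits directly on a reacting atom: C9, which gains the new bond. Each product is a methyl ester. Its C2 carries the carbonyl oxygen O7 and the methoxy group, C6 links C2 to C9, and C9 bears a hydrogen, the changed group and a vinyl end made of C5 and C4.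

Gaps of 1.0 kcal/mol or less are left uncalled; the zero of both barriers is the reactant at its lowest located minimum; the geometries come from the gas phase for both media; electronic energy and the level B3LYP-D3(BJ)/def2-SVP hold for every barrier here.

In the gas phase one finds a barrier of 21.7 kcal/mol for the cyano member and of 20.6 kcal/mol for the chloro member, a gap of 1.1 kcal/mol with the chloro member as the lower.

The barriers in a conductor-like polarizable continuum model of acetonitrile are 21.6 kcal/mol for the cyano member and 20.4 kcal/mol for the chloro member: the two lie 1.2 kcal/mol apart, and the chloro member has the lower barrier.

From the gas phase to the conductor-like model of acetonitrile the cyano member's barrier moves by -0.1 kcal/mol and the chloro member's by -0.2 kcal/mol; the chloro member's barrier less the cyano member's makes a gap of -1.1 kcal/mol before the change and of -1.2 kcal/mol after, a move of 0.1 kcal/mol.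

Over 1,479 counted pairs, made of 1,517 reactions of this class, 1.3 kcal/mol is the median size of a barrier's move and 0.4 kcal/mol that of a gap's; eight of ten gaps move by 1.0 kcal/mol or less; where the gap is called in the gas phase, in 855 pairs, the order holds in the conductor-like model of acetonitrile in 730, turns in 1 and is too close to call in 124; this pair is one of those counted.

As for a further pair of this class, the gap in the conductor-like model of acetonitrile is usually found within 1.0 kcal/mol of the gap in the gas phase; against a gap's 0.4 kcal/mol, a barrier's own median move is 1.3 kcal/mol: twice as much or more; how true the continuum model is lies outside these numbers.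

For this pair the gap's move is 0.1 kcal/mol: within the 1.0 kcal/mol of eight in ten; the order of the two holds, with the chloro member the lower in the gas phase as in the conductor-like model of acetonitrile.

How often such an estimate holds was counted on some computed cases of the class; for further cases it may hold less often.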